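A: The forecaster could see the structures and the bonds that change, and it could see no number of the calculation. The step it saw is `O=C(N[C@@]12[C@@H](O)[C@H](C([C@:7](OCC(F)(F)F)([NH+:9]3CCCC3)[O-:8])=C[C@H]2OC(CC)CC)CC1)C.c1ccc[nH:3][c:1]1=[O:11]>>[OH:8][C@:7](OCC(F)(F)F)(C1[C@@H]2CC[C@](NC(C)=O)([C@H](OC(CC)CC)C=1)[C@H]2O)[N:9]1CCCC1.c1ccc[c:1]([n:3]1)[OH:11]`.

B: What can anyone read off that drawing?

A: In the substrate, C7 carries O8 with a negative charge and N9 with a positive charge, and N9 bears H9. In the pyridone, N3 bears H3 and C1 bears O11. O8-H3 and H9-O11 form, while N9-H9 and N3-H3 break.

A: What happens here is a proton relay via 2-pyridone which converts a zwitterionic tetrahedral adduct into the neutral form.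

B: What barrier did the forecaster reason toward?

A: The forecaster reasoned that the charge separation should be highly unfavorable. It argued that the alkoxide should be strongly basic and the ammonium proton quite acidic. It thought that neutralizing both charges should release a great deal of energy. The forecaster assumed that the partners should begin side by side, with no large entropic penalty. It reasoned that such a release should keep the barrier down and that zero-point effects on the moving protons should shrink it further.

B: And the two bonds that break?

A: The forecaster judged the alkoxide the strongest base present. It reasoned that O11 should become a good acceptor only once N3 begins to lose H3. It concluded that H3 should go first. It expected N3-H3 to be clearly stretched at the transition state. The forecaster expected less lengthening of N9-H9 because H9 should move later, on the far side of the transition state.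

B: What setting do the calculated numbers belong to?

A: Both energies and geometries come from OrbMol v2, which is a neural network potential. Numbers mean gas-phase free energy (low modes treated after Grimme, 298 K, 1 atm), measured from the path's first minimum; in that minimum the molecules lie together as a single complex. A single arrangement and conformer of the partners was followed, and a lower one is not ruled out.

B: How high is the barrier?

A: The calculation arrives at a barrier that comes to 1.5 kcal/mol. The blind guess of 3.0 kcal/mol for the barrier lies 1.5 kcal/mol over the calculated value.

B: And the two sides of the step?

A: The step has a reaction energy that comes to -1.6 kcal/mol between the minima at either end, where the products stay together as one complex. At this level, and between these minima, the step releases less energy than the forecaster expected.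

B: What do the bonds that form look like?

A: H9-O11 in the transition state, 1.47 Å, is longer than O8-H3, 1.15 Å. The products have O8-H3 measuring 0.99 Å at the product end and H9-O11 measuring 1.01 Å at the path's product end.

B: Which other measure is there?

A: Wiberg bond orders come from GFN2-xTB. The calculation places O8-H3 with a bond order of 0.50 in the transition state and H9-O11 with a bond order of 0.20. Beside them stand N9-H9 with a bond order of 0.68 and N3-H3 with a bond order of 0.37. Next come C7-O8 with a bond order of 1.13 and O11-C1 with a bond order of 1.39.

B: Now N9-H9?

A: The reactant has N9-H9 measuring 1.04 Å at the start of the path, and the saddle point has N9-H9 measuring 1.10 Å at the saddle point. The forecast of 1.12 Å for N9-H9 is 0.02 Å longer than the calculated value.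

B: And N3-H3?

A: Here the reactant has N3-H3 of length 1.05 Å at the path's start, and the saddle point has N3-H3 at 1.35 Å at the transition state. The guess of 1.30 Å for N3-H3 is 0.05 Å shorter than the calculated value. The potential was built to copy ωB97M-V in def2-TZVPD. One shift fitted to DFT on related steps lowered the energy of the saddle point by three tenths of a kcal/mol.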